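Which bonds have to be made and broken, named by their atom labels, in `C[C:4]([CH:5]=[CH2:3])=[CH2:2].C1CC1[CH:1]=[O:7]>>C[C:4]1=[CH:5][CH2:3][O:7][C@H:1](C2CC2)[CH2:2]1`?

As drawn, from left to right, this step is a hetero-Diels-Alder reaction of a diene with a heterodienophile.

Two bonds have to be made: C2-C1 joins a methylene end of the diene to the aldehyde carbon, and C3-O7 joins the other methylene end to the aldehyde oxygen. The drawing breaks no bond outright; what is lost are double bonds. On the left stand two molecules. The diene is `[CH2:3]=[CH:5][C:4](=[CH2:2])C`, isoprene, with its double bonds at C2-C4 and C5-C3. The heterodienophile is `[O:7]=[CH:1]C1CC1`, cyclopropanecarbaldehyde, whose carbonyl double bond is C1-O7. On the right stands `C[C:4]1=[CH:5][CH2:3][O:7][C@H:1](C2CC2)[CH2:2]1`, a single molecule with a six-membered ring of five carbons and one oxygen. C2-C4 drops to a single bond, C5-C3 drops to a single bond, and C1-O7 drops to a single bond. C4-C5, drawn single in the diene, rises to a double bond. A methyl group stands on C4, and C5 carries one hydrogen. C1 bears the cyclopropyl group and one hydrogen, and the product is drawn with a defined configuration at this carbon.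

A reaction energy here is the product side's energy less the reactant side's, taken between the separate, relaxed molecules of the two sides; a single level serves throughout, B3LYP-D3(BJ)/def2-SVP in the gas phase, for geometries and harmonic frequencies too; in this class two molecules become one. For this step the calculation gives a reaction energy of -24.7 kcal/mol in electronic energy and of -19.7 kcal/mol with zero-point energy: its correction is +5.0 kcal/mol. Zero-point energy is what vibrations hold even at absolute zero; where two molecules join, part of their translation and rotation turns into new vibrations, which add to the product side's zero-point energy. For the 22,029 computed steps of whatever class in which two molecules become one, the largest with 28 non-hydrogen atoms, the corrections centre on a median of +4.5 kcal/mol, with four in five between +3.4 kcal/mol and +5.6 kcal/mol; for a similar step of a class not counted here: add 4.5 kcal/mol to its electronic reaction energy; margin 1.1 kcal/mol. That margin comes from the classes counted, most of them cycloadditions, and holds less often outside them. Counting this class alone, 648 steps give a median correction of +5.0 kcal/mol, four in five between +3.4 kcal/mol and +5.7 kcal/mol; the step told here stands inside that range. The reaction energy with zero-point energy of a further step of this class is estimated by its electronic reaction energy plus 5.0 kcal/mol, the margin being 1.6 kcal/mol, that range's farthest reach from its median; both margins are on the correction between the two kinds of energy, neither on the level's own error. Worked on this step, the rule by the count of molecules gives -20.2 kcal/mol; computed: -19.7 kcal/mol; 0.5 kcal/mol apart, inside the count's margin of 1.1 kcal/mol. With the class's median, -24.7 kcal/mol plus 5.0 kcal/mol, the estimate for this step, -19.7 kcal/mol, meets the computed value to the tenth; on this step the class's rule is the closer of the two.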